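Six atoms make up the ring in which the bonds change at the saddle point of `C[C:5]1=[CH:2]CC[CH:6]=[CH:1]1.FC(F)[CH:8]=[O:9]>>C[C:5]1=[CH:1][C@H:6]2CC[C@@H:2]1[C@@H:8](C(F)F)[O:9]2`: C2, C5, C1, C6, O9 and C8. The step drawn here, read from left to right, is a hetero-Diels-Alder reaction of a diene with a heterodienophile. The methyl group stands on C5 and the difluoromethyl group on C8, while two methylene groups link C2 and C6 outside that ring. Reading across the arrow, C2-C8 and C6-O9 form as new bonds. C2-C5 drops to a single bond, C1-C6 drops to a single bond, C8-O9 drops to a single bond, and C5-C1 rises to a double bond. The transition state is endo, the reference group being the difluoromethyl group.

The saddle point and the minima on both sides were optimised at B3LYP-D3(BJ)/def2-SVP, and every other level discussed here is a single point on those structures. How high is the barrier at each of these levels, and how far apart do the numbers lie? What does the dispersion term contribute to it? The discussion is confined to this one saddle point, and it passes no judgement between the levels. The level is B3LYP-D3(BJ)/def2-SVP in the gas phase, the energies are given in electronic energy and a barrier is counted from the separated molecules, unless something else is named.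

The first shift to state is that of the dispersion term. At B3LYP-D3(BJ)/def2-SVP, in electronic energy, the D3(BJ) dispersion term lowers the barrier, counted from the separated molecules, by 8.6 kcal/mol. The level B3LYP/6-31G(d) differs from the geometry's own level in the basis set as well. In electronic energy in the gas phase, the change from B3LYP-D3(BJ)/def2-SVP to B3LYP/6-31G(d)//B3LYP-D3(BJ)/def2-SVP raises the barrier, counted from the separated molecules, by 7.9 kcal/mol.

With those shifts in hand, the barriers themselves can be stated in the same order. In the calculation, the geometry's own level carries a barrier that comes to 8.5 kcal/mol in electronic energy above the separated molecules at B3LYP-D3(BJ)/def2-SVP in the gas phase. The first single point has a barrier that comes to 17.1 kcal/mol in electronic energy above the separated molecules at B3LYP/def2-SVP//B3LYP-D3(BJ)/def2-SVP in the gas phase. The second single point has a barrier that comes to 16.4 kcal/mol in electronic energy above the separated molecules at B3LYP/6-31G(d)//B3LYP-D3(BJ)/def2-SVP in the gas phase.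

The remaining quantity is the energy of the whole step, taken in the same order. From the reactants to the bridged product, the geometry's own level yields a reaction energy that comes to -28.9 kcal/mol in electronic energy between the separate, relaxed molecules of the two sides at B3LYP-D3(BJ)/def2-SVP in the gas phase. The first single point yields a reaction energy that comes to -21.1 kcal/mol in electronic energy between the separate, relaxed molecules of the two sides at B3LYP/def2-SVP//B3LYP-D3(BJ)/def2-SVP in the gas phase. The second single point yields a reaction energy that comes to -21.0 kcal/mol in electronic energy between the separate, relaxed molecules of the two sides at B3LYP/6-31G(d)//B3LYP-D3(BJ)/def2-SVP in the gas phase.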